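The fluoro member: `C=C[C:2]#[N+:7][O-:5].O=C1C=CC(=O)[CH:8]=[C:6]1F>>C=C[C:2]1=[N:7][O:5][C@@H:8]2C(=O)C=CC(=O)[C@:6]12F`

The chloro member: `C=C[C:2]#[N+:7][O-:5].O=C1C=CC(=O)[CH:8]=[C:6]1Cl>>C=C[C:2]1=[N:7][O:5][C@H:8]2C(=O)C=CC(=O)[C@@:6]12Cl`

The two reactions shown share their class: either one, taken from left to right as drawn, is a 1,3-dipolar cycloaddition of a nitrile oxide to an alkene.

Same in both: the left-hand side holds the nitrile oxide, with a vinyl group on C2, a triple bond C2-N7, and the bond N7-O5, a formal plus on N7 and a formal minus on O5. Its partner in both is a six-membered carbon ring with two carbonyl groups and two ring double bonds, one of them C6-C8; C8 carries a hydrogen. The right-hand side is one molecule in each case. Two new bonds stand there: C2-C6 forms and O5-C8 forms. They close a five-membered ring of C2, N7, O5, C8 and C6, fused to the six-membered ring along C6-C8. C6-C8 drops to a single bond, C2-N7 is drawn as a double bond on the right, and the formal charges on N7 and O5 are gone. No bond is lost outright in either reaction. The one change between the two: the fluoro member has a fluorine atom on C6, the chloro member a chlorine atom. On both sides that group sits directly on C6, an atom whose bonds change, and on the right C6 is a ring-fusion carbon, bonded to C2 and C8.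

The four reaction energies are electronic energies, computed for the gas phase; structures are not part of the comparison: reactants and products are those optimised at B3LYP-D3(BJ)/def2-SVP for both levels; for both members the reaction energy is taken between the separate, relaxed molecules of the two sides, right-hand side less left-hand side; lower means more negative or less positive, and a lower member is named only where the two differ by more than 1.0 kcal/mol.

At B3LYP/def2-SVP the fluoro member shows a reaction energy of -23.6 kcal/mol, the chloro member one of -22.3 kcal/mol; the difference comes to 1.3 kcal/mol, and the lower value belongs to the fluoro member.

The reaction energies at B3LYP-D3(BJ)/def2-SVP are -31.6 kcal/mol (the fluoro member) and -31.8 kcal/mol (the chloro member); with a difference of 0.2 kcal/mol no lower member is named.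

The difference, the chloro member's reaction energy less the fluoro member's, is itself a reaction energy: that of a formal exchange, the chloro member's reaction run forwards and the fluoro member's run backwards.

The step from B3LYP/def2-SVP to B3LYP-D3(BJ)/def2-SVP changes the reaction energy of the fluoro member by -8.0 kcal/mol and that of the chloro member by -9.5 kcal/mol; the difference was +1.3 kcal/mol and becomes -0.2 kcal/mol: a change of 1.5 kcal/mol.

For 865 pairs from 961 reactions of the class, a pair's difference changes by a median of 0.6 kcal/mol, against 7.4 kcal/mol for a reaction energy alone, both as sizes; in eight pairs out of ten the change is 1.3 kcal/mol or less; of 597 pairs with a lower member at B3LYP/def2-SVP, that member is still the lower at B3LYP-D3(BJ)/def2-SVP in 528, the other one in 8, and the call is too close in 61; this pair was itself counted.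

In the case of one more pair from this class, carry the difference at B3LYP/def2-SVP over unchanged; eight times out of ten the difference at B3LYP-D3(BJ)/def2-SVP lies within 1.3 kcal/mol of that; in 528 of the 597 ranked pairs the lower member stays the same; single reaction energies are shifted at least twice as much, 7.4 kcal/mol against 0.6 kcal/mol in the median; what is measured is the change of level, not the error of either level.

Held against that rule, this pair's difference changes by 1.5 kcal/mol, outside the rule's 1.3 kcal/mol; the ranking that can be given at B3LYP/def2-SVP, with the fluoro member lower, is too close to call at B3LYP-D3(BJ)/def2-SVP.

How often such an estimate holds was counted on some computed cases of the class; for further cases it may hold less often.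

On the same geometries the more reliable ωB97M-V/def2-TZVP gives reaction energies of -39.0 kcal/mol for the fluoro member and -38.3 kcal/mol for the chloro member.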